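How high is the barrier of the step `C[C:8](=[S:4])[O:5][c:6]1ccc(Oc2ccccc2)cc1>>C[C:8]([S:4][c:6]1ccc(Oc2ccccc2)cc1)=[O:5]`, and what becomes of that number when the kind of energy or the level of theory is changed?

On the left, C8 carries a methyl group, a double bond to S4 and a single bond to O5. O5 links C8 to C6, a carbon of a benzene ring, and the ring position opposite C6 carries a phenoxy group. On the right, C6 is bonded to S4, while C8 still carries its methyl group and now has its double bond to O5. As drawn, C6-S4 forms and C6-O5 breaks. In the same step, O5-C8 rises to a double bond and C8-S4 drops to a single bond. As drawn, from left to right, this step is a 1,3 shift of an aryl group from oxygen to sulfur in O-aryl thiono compounds.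

What height separates the two ends of this path, and which quantity is being quoted when that height is named? Energies are given in electronic energy at ωB97M-V/def2-TZVP//B3LYP-D3(BJ)/def2-SVP in the gas phase and a barrier is counted from the reactant at its lowest located minimum, unless something else is named. On that footing the saddle point has a barrier that comes to 44.9 kcal/mol in electronic energy above the reactant at its lowest located minimum at ωB97M-V/def2-TZVP//B3LYP-D3(BJ)/def2-SVP in the gas phase.

The first term to add to the bare electronic energy is the zero-point energy. Zero-point energy is the vibrational energy that a molecule keeps even in its lowest vibrational state. Including this term, the step has a barrier that comes to 43.1 kcal/mol in electronic energy with zero-point energy above the reactant at its lowest located minimum at ωB97M-V/def2-TZVP//B3LYP-D3(BJ)/def2-SVP in the gas phase. At B3LYP-D3(BJ)/def2-SVP in the gas phase, electronic energy with zero-point energy in place of electronic energy lowers the barrier, counted from the reactant at its lowest located minimum, by 1.8 kcal/mol.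

What does enthalpy give? The step has a barrier that comes to 43.1 kcal/mol in enthalpy above the reactant at its lowest located minimum at ωB97M-V/def2-TZVP//B3LYP-D3(BJ)/def2-SVP in the gas phase. At B3LYP-D3(BJ)/def2-SVP in the gas phase, enthalpy in place of electronic energy lowers the barrier, counted from the reactant at its lowest located minimum, by 1.8 kcal/mol.

The next kind of energy is free energy, and the calculation arrives at a barrier that comes to 43.2 kcal/mol in free energy (harmonic, 1 atm) above the reactant at its lowest located minimum at ωB97M-V/def2-TZVP//B3LYP-D3(BJ)/def2-SVP in the gas phase. At B3LYP-D3(BJ)/def2-SVP in the gas phase, free energy (harmonic, 1 atm) in place of electronic energy lowers the barrier, counted from the reactant at its lowest located minimum, by 1.7 kcal/mol.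

How does the treatment of the low modes enter? Their treatment after Grimme gives a barrier that comes to 43.2 kcal/mol in free energy (low modes after Grimme, 1 atm) above the reactant at its lowest located minimum at ωB97M-V/def2-TZVP//B3LYP-D3(BJ)/def2-SVP in the gas phase. At B3LYP-D3(BJ)/def2-SVP in the gas phase, free energy (low modes after Grimme, 1 atm) in place of electronic energy lowers the barrier, counted from the reactant at its lowest located minimum, by 1.7 kcal/mol.

What remains is the standard state. The harmonic treatment then gives a barrier that comes to 43.2 kcal/mol in free energy (harmonic, 1 M) above the reactant at its lowest located minimum at ωB97M-V/def2-TZVP//B3LYP-D3(BJ)/def2-SVP in the gas phase, and the treatment after Grimme gives a barrier that comes to 43.2 kcal/mol in free energy (low modes after Grimme, 1 M) above the reactant at its lowest located minimum at ωB97M-V/def2-TZVP//B3LYP-D3(BJ)/def2-SVP in the gas phase.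

What happens when the geometries stay fixed and only the method for the energy changes? Level after level on the same structures (the saddle point and the minima on both sides, from B3LYP-D3(BJ)/def2-SVP), the barrier in electronic energy above the reactant at its lowest located minimum in the gas phase reads 42.8 kcal/mol at B3LYP-D3(BJ)/def2-SVP, 42.4 kcal/mol at B3LYP-D3(BJ)/6-31G(d), 44.8 kcal/mol at ωB97X-D/6-311+G(d,p), 47.1 kcal/mol at ωB97X-D/def2-SVP and 44.9 kcal/mol at ωB97M-V/def2-TZVP.

Each of the other levels can also be set against the level that produced the geometries. The first comparison keeps the functional and swaps the basis set: with B3LYP-D3(BJ)/def2-SVP as the reference, B3LYP-D3(BJ)/6-31G(d)//B3LYP-D3(BJ)/def2-SVP moves the barrier, counted from the reactant at its lowest located minimum, by no more than 0.4 kcal/mol, in electronic energy in the gas phase: the two values count as about the same. The second changes both functional and basis set: with B3LYP-D3(BJ)/def2-SVP as the reference, ωB97X-D/6-311+G(d,p)//B3LYP-D3(BJ)/def2-SVP gives a barrier, counted from the reactant at its lowest located minimum, that is 2.0 kcal/mol higher, in electronic energy in the gas phase. The third changes the functional alone: with B3LYP-D3(BJ)/def2-SVP as the reference, ωB97X-D/def2-SVP//B3LYP-D3(BJ)/def2-SVP gives a barrier, counted from the reactant at its lowest located minimum, that is 4.3 kcal/mol higher, in electronic energy in the gas phase.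

Where does the step lead? The path ends at `CC(=O)Sc1ccc(Oc2ccccc2)cc1`.

The step has a reaction energy of -12.8 kcal/mol in electronic energy between the minima at the two ends of the path at ωB97M-V/def2-TZVP//B3LYP-D3(BJ)/def2-SVP in the gas phase.

The path shows a reaction energy of -11.6 kcal/mol in electronic energy between the minima at the two ends of the path at B3LYP-D3(BJ)/def2-SVP in the gas phase.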